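`c1ccc(O)c(C2NC[C@]3(C4CC[N:4](CC4)C3)N=2)c1.[CH2:5](C=C)[Br:2]`

Two bonds concern you in this step, N4-C5 and C5-Br2, and here is the reaction as drawn: `c1ccc(O)c(C2NC[C@]3(C4CC[N:4](CC4)C3)N=2)c1.[CH2:5](C=C)[Br:2]>>C=C[CH2:5][N@+:4]12CC[C@H](CC1)[C@]1(CNC(c3ccccc3O)=N1)C2.[Br-:2]`. N4-C5 forms and C5-Br2 breaks. In the substrate N4 carries three carbons; in the product it carries four and a formal positive charge, and Br2 stands alone as bromide. The change drawn is a substitution of halide by a tertiary amine.

So what do you want to ask? How high is the barrier? Which kind of energy does that number belong to? And from where do you count it?

Before any number, one convention: numbers mean gas-phase electronic energy, measured from the isolated molecules, unless noted. Energies and coordinates were produced by OrbMol v2, which is a neural network potential. The calculation gives this step a 19.1 kcal/mol barrier in electronic energy above the isolated molecules. The barrier rests on one initial conformer.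

Is that the only number you can quote? Change the kind of energy and see. The free energy you meet next treats its low modes after Grimme: the entropy of each vibration lies between that of a harmonic oscillator and that of a free rotor, the softer the vibration the closer to the rotor, while zero-point energy and enthalpy stay harmonic. In free energy (1 atm, 298 K, low modes treated after Grimme), the barrier from the separate molecules lies 13.9 kcal/mol higher than in electronic energy. You can write down a 33.0 kcal/mol barrier in free energy above the separated molecules for the very same saddle point.

Now, where does your count begin? With two partners you have two choices: the molecules apart, or the two lying against each other. Counting from the complex of both partners instead of the isolated molecules adds 4.9 kcal/mol to the electronic barrier. The second choice gives you a 24.0 kcal/mol barrier in electronic energy above the partners' complex. And with free energy, the same choice gives you a 25.7 kcal/mol barrier in free energy above the two partners' complex. The potential stands in for ωB97M-V with def2-TZVPD.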